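Two aryl groups flank the reacting atoms in `Fc1cc(F)cc(-[c:5]2[n:3][n:6][n:9](-c3ccccc3)[n:1]2)c1>>Fc1cc(F)cc([C:5]#[N+:1][N-:9]c2ccccc2)c1.[N:3]#[N:6]`. As drawn, from left to right, this step is a loss of dinitrogen from a 2-substituted tetrazole to a nitrile imine.

What is the reactant? `Fc1cc(F)cc(-[c:5]2[n:3][n:6][n:9](-c3ccccc3)[n:1]2)c1` is built on a five-membered ring of one carbon and four nitrogens, running C5, N3, N6, N9, N1 and back to C5. The ring carbon C5 carries a difluorophenyl group, its two fluorines meta to the carbon bonded to C5. N9 carries an unsubstituted phenyl group. N3, N6 and N1 carry neither a substituent nor a hydrogen.

Which bonds break? Two do, C5-N3 and N9-N6, both of them in the ring. Between them lie N3 and N6, which are bonded to each other.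

What do the products look like? N3 and N6 leave as dinitrogen, `N#N`, drawn with a triple bond between them. The other product, `Fc1cc(F)cc([C:5]#[N+:1][N-:9]c2ccccc2)c1`, is an open chain: the difluorophenyl group on C5, C5 joined to N1 by a triple bond, N1 joined to N9, and N9 bearing the phenyl group.

Where do the formal charges stand? The reactant is drawn with none, and so is dinitrogen. The open chain carries a formal positive charge on N1 and a formal negative charge on N9, the atom bonded to the phenyl group.

Barriers are told in electronic energy, at B3LYP-D3(BJ)/def2-SVP; a solvent model enters by single points alone, on the geometries optimised in the gas phase; as its zero a barrier has the reactant at its lowest located minimum. In the gas phase this step's barrier is 39.3 kcal/mol; in a conductor-like polarizable continuum model of acetonitrile it is 40.7 kcal/mol; the shift with the change of medium is +1.4 kcal/mol. Looking at all 274 counted steps of this class, the median of the shifts is +3.0 kcal/mol, and +1.0 kcal/mol to +3.6 kcal/mol is the span of eight in ten; this step belongs to those counted and lies within that span. For a further step that belongs to this class, to get the barrier in the conductor-like model of acetonitrile, add 3.0 kcal/mol to the one in the gas phase; the margin that goes with the estimate is 2.0 kcal/mol (so far does the span reach from its median); the margin tells how well the one medium's barrier can stand in for the other's, nothing on the continuum model's accuracy; at 2.0 kcal/mol the margin is over half of the median's 3.0 kcal/mol: the rule says which way the barrier shifts rather than how far. Carried out on this step, the rule gives 39.3 kcal/mol plus 3.0 kcal/mol, that is 42.3 kcal/mol, beside 40.7 kcal/mol computed in the conductor-like model of acetonitrile, and that leaves 1.6 kcal/mol, inside the margin; without the 3.0 kcal/mol of the rule the gap is 1.4 kcal/mol, the smaller of the two: here the 3.0 kcal/mol takes the estimate further off.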